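`C=[CH:8][C@H:5](C)[C:7](=O)[NH:2]N`

Which of the bonds N2-C8, C5-C8, N2-C7 and C5-C7 have to be made, and which broken, in `C=[CH:8][C@H:5](C)[C:7](=O)[NH:2]N>>C[CH:5]=[C:7]=O.C=[CH:8][NH:2]N`? What changes in this step is this: a carbon-nitrogen bond forms, a carbon-carbon bond breaks, a carbon-nitrogen bond breaks and a carbon-carbon single bond becomes a double bond; the class of this step holds steps that start from one molecule, taken from two public data sets and computed anew, that share one pattern of such changes with it. The sorting looks at the changing bonds and at which of them share an atom, at nothing beyond in the molecule; the members hold up to 10 non-hydrogen atoms. Look at the reactant, `C=[CH:8][C@H:5](C)[C:7](=O)[NH:2]N`, a hydrazide with a branched acid part. What does C5 carry? It is a stereocentre, and it bears a hydrogen, a methyl group, the vinyl carbon C8 and the carbonyl carbon C7. C7 bears the carbonyl oxygen and N2. N2 bears one hydrogen and the terminal amino nitrogen. C8 bears one hydrogen and the methylene end of the vinyl group. Now take the labels in turn. C5-C8 breaks, and the vinyl group comes off C5. N2-C7 breaks, and the nitrogen part comes off the carbonyl carbon. N2-C8 is the new bond, and C5-C7 rises to a double bond. Which atoms react? There are four of them, N2, C7, C5 and C8, and at the saddle point they form a ring of four atoms. What do you have at the end? One molecule has become two: methylketene, `C[CH:5]=[C:7]=O`, with its new double bond between C5 and C7, and vinylhydrazine, `C=[CH:8][NH:2]N`, with the vinyl group now on N2. Counted from the minimum at the reactant end of the path: electronic energies, gas phase, geometries from B3LYP-D3(BJ)/def2-SVP throughout. This step's barrier is 88.8 kcal/mol at B3LYP/def2-SVP and 88.0 kcal/mol at B3LYP-D3(BJ)/def2-SVP: it moves by -0.8 kcal/mol. Eight of ten of the 419 steps of its class computed alike show a move between -1.5 kcal/mol and +0.1 kcal/mol, with a median of -0.5 kcal/mol: this step lies inside that span. A small median move, -0.5 kcal/mol: the allowance is what to mind; for a next step of this class computed alike, add the class's median to its barrier at B3LYP/def2-SVP and allow 1.0 kcal/mol either way for the barrier at B3LYP-D3(BJ)/def2-SVP: it held in eight of ten or more of these steps. This step's own barriers, 88.8 kcal/mol at B3LYP/def2-SVP and 88.0 kcal/mol at B3LYP-D3(BJ)/def2-SVP, differ by 0.8 kcal/mol; the sum with the median, 88.3 kcal/mol, is 0.3 kcal/mol off, within the allowance. This step belongs to the 419 steps counted.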